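Which groups sit on the reacting atoms? The step as drawn is `[CH2:1]=[N+:5]=[N-:6].C[C:9]#[C:4]c1cccc(F)c1>>C[C:9]1=[C:4](c2cccc(F)c2)[N:6]=[N:5][CH2:1]1`. In the alkyne, C9 carries a methyl group and C4 a phenyl ring with a fluorine on it. In the other partner, C1 is a methylene end bonded to the central nitrogen N5, and N6 is the terminal nitrogen. As drawn, from left to right, this step is a 1,3-dipolar cycloaddition of a diazo compound to an alkyne. Bonds C1-C9 and N6-C4 form, and a ring of five atoms closes, with C1, N5, N6, C4 and C9 in it.

What should the barrier be? The forecaster reasoned that two substituents on the alkyne would add cost. The forecaster thought the methyl group would make the alkyne less electrophilic, and that aryl conjugation would partly compensate.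

What should the reaction release? The forecaster reasoned that turning the triple bond and the dipole into a ring with two new sigma bonds would be strongly exothermic. It argued that the diazo compound would start high in energy. Lost conjugation between alkyne and aryl ring was thought to be partly recovered through the azo unit.

How high is the barrier in the calculation? Unless something else is named, an energy here is an electronic energy at ωB97M-V/def2-TZVP on geometries from B3LYP-D3(BJ)/def2-SVP in the gas phase and a barrier is counted from the separated molecules. The calculation gives the step an 18.9 kcal/mol barrier at ωB97M-V/def2-TZVP//B3LYP-D3(BJ)/def2-SVP in the gas phase, in electronic energy, above the separated molecules. The blind forecast of 14.0 kcal/mol for the barrier in electronic energy above the separated molecules at ωB97M-V/def2-TZVP//B3LYP-D3(BJ)/def2-SVP in the gas phase proved 4.9 kcal/mol too low.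

From where is the count made? The separated molecules are one zero. The minimum at the reactant end of the path, where the two partners sit as a complex, is another. The same saddle point also carries a 22.5 kcal/mol barrier at ωB97M-V/def2-TZVP//B3LYP-D3(BJ)/def2-SVP in the gas phase, in electronic energy, above the complex of the two partners. Counted from the complex of the two partners the barrier in electronic energy at B3LYP-D3(BJ)/def2-SVP in the gas phase is 5.0 kcal/mol higher than counted from the separated molecules. The depth of the complex is no sharp number here: in a double-zeta basis close partners borrow each other's basis functions, and that lowers both the complex and the transition state by a few kcal/mol against the separated molecules.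

What does the choice of level do to the number? Level after level on the same structures (the saddle point and the minima on both sides, from B3LYP-D3(BJ)/def2-SVP), the barrier in electronic energy above the separated molecules in the gas phase reads 15.4 kcal/mol at B3LYP-D3(BJ)/def2-SVP, 19.7 kcal/mol at B3LYP/6-31G(d), 17.2 kcal/mol at B3LYP-D3(BJ)/def2-TZVP, 18.6 kcal/mol at ωB97X-D/def2-SVP and 18.9 kcal/mol at ωB97M-V/def2-TZVP. Each shift below starts from the first entry of that row, the level of the geometry. First, from B3LYP-D3(BJ)/def2-SVP to B3LYP/6-31G(d)//B3LYP-D3(BJ)/def2-SVP the barrier, counted from the separated molecules, rises by 4.3 kcal/mol; both barriers are in electronic energy in the gas phase. Next, from B3LYP-D3(BJ)/def2-SVP to B3LYP-D3(BJ)/def2-TZVP//B3LYP-D3(BJ)/def2-SVP the barrier, counted from the separated molecules, rises by 1.8 kcal/mol; both barriers are in electronic energy in the gas phase. Last, from B3LYP-D3(BJ)/def2-SVP to ωB97X-D/def2-SVP//B3LYP-D3(BJ)/def2-SVP the barrier, counted from the separated molecules, rises by 3.2 kcal/mol; both barriers are in electronic energy in the gas phase.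

Where does the step lead? The step has a reaction energy of -51.7 kcal/mol at ωB97M-V/def2-TZVP//B3LYP-D3(BJ)/def2-SVP in the gas phase, in electronic energy, between the minima at the two ends of the path. It also shows a reaction energy of -47.8 kcal/mol at B3LYP-D3(BJ)/def2-SVP in the gas phase, in electronic energy, between the minima at the two ends of the path. The calculation adds a reaction energy of -55.1 kcal/mol at ωB97M-V/def2-TZVP//B3LYP-D3(BJ)/def2-SVP in the gas phase, in electronic energy, between the separate, relaxed molecules of the two sides. The blind forecast of -45.0 kcal/mol for the reaction energy in electronic energy between the separate, relaxed molecules of the two sides at ωB97M-V/def2-TZVP//B3LYP-D3(BJ)/def2-SVP in the gas phase proved 10.1 kcal/mol too high.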